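I start with what the forecaster could see. It had the two drawn structures, the list of changing bonds, the level and the medium. It had no number from the calculation.

The reactant is `Nc1c[cH:5][n:1][nH]1`. It is a ring of five atoms with an amino group on one carbon. The product is `N[c+]1c[c-:5][nH:1][nH]1`. I compare the two drawings. H5 sits on C5 at the start. C5 is bonded directly to N1. In the product the former H5 sits on N1. C5-H5 breaks. N1-H5 forms. No bond between heavy atoms is redrawn as made or lost. In the product both ring nitrogens carry a hydrogen. C5 is drawn with a negative formal charge, and the carbon bearing the amino group is drawn with a positive one. The three reacting atoms form a ring of three atoms at the transition state.

Now the forecaster's reasoning. The forecaster pictured H5 bridging its two partners in a tight arrangement. It reasoned that a bridging hydrogen would be poorly bonded to both. It thought that the lone pair on the nitrogen would have to turn toward the hydrogen. The forecaster judged the bond to be broken a strong one, and it thought that no group on the carbon would make it acidic. The amino group was expected to help the product side by spreading the positive charge. The forecaster held that this help would leave the cost of the transfer itself untouched. It therefore expected a very high barrier.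

On the geometry, the forecaster argued from the energy of the product. The separated charges should place the product far above the reactant. The forecaster concluded that the transition state would look like the product. The breaking bond should then be well stretched, and the forming bond was expected to be already rather short.

I turn to the calculation, lengths at the start. It gives C5-H5 at 1.09 Å at the reactant end of the path. At the saddle point it gives N1-H5 at 1.22 Å and C5-H5 at 1.35 Å at the transition state. The other end of the path has N1-H5 at 1.01 Å at the product end of the path.

How far have the bonds changed? A convention comes here: the bond orders are of Wiberg's kind, in the IAO basis and the charges are IAO charges, at B3LYP-D3(BJ)/def2-SVP. The calculation finds an N1-H5 bond order of 0.48 at the transition state and a C5-H5 bond order of 0.41. As an average, the two forming and breaking bonds have made 55% of their change in bond order on average. Along the path the bonds change in one stage.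

Where does the charge go? The calculation puts C5 with a charge of -0.06 e at the reactant end of the path and H5 with a charge of 0.14 e. At the saddle point it puts C5 with a charge of -0.23 e at the transition state and H5 with a charge of 0.27 e.

Now I need energies. For these, the level is ωB97M-V/def2-TZVP//B3LYP-D3(BJ)/def2-SVP in the gas phase and the energies are given in electronic energy, unless something else is named; a barrier is counted from the minimum at the reactant end of the path. The calculation gives a barrier of 76.1 kcal/mol in electronic energy above the minimum at the reactant end of the path at ωB97M-V/def2-TZVP//B3LYP-D3(BJ)/def2-SVP in the gas phase. For the whole step it gives a reaction energy of 45.0 kcal/mol in electronic energy between the minima at the two ends of the path at ωB97M-V/def2-TZVP//B3LYP-D3(BJ)/def2-SVP in the gas phase.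

I go through the guesses one by one. On the climb, the blind forecast of 70.0 kcal/mol for the barrier in electronic energy above the minimum at the reactant end of the path at ωB97M-V/def2-TZVP//B3LYP-D3(BJ)/def2-SVP in the gas phase came out 6.1 kcal/mol too low. On the forming bond, the blind forecast of 1.26 Å for N1-H5 at the transition state came out 0.04 Å too long, which counts as a hit. On the breaking bond, the forecast of 1.40 Å for C5-H5 came out 0.05 Å too long, which counts as a hit. On the place of the saddle point along the path, the blind forecast that the transition state would be late does not hold: this is a central transition state.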